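I have this step, `CC1C[C:3](=O)[CH:2](C)[CH2:5][C:7]1=O>>C[CH:2]=[CH2:5].CC1C[C:3](=O)[C:7]1=O`: which bonds have to be made and broken, and how far can I lean on a barrier quoted for it?

Start with the bonds: C7-C3 has to form, and C2-C3 and C5-C7 have to break. Its class: steps of two public data sets, computed anew, in which bonds between the same elements form, break and change their order in the same pattern.

Now the molecules. The reactant, `CC1C[C:3](=O)[CH:2](C)[CH2:5][C:7]1=O`, is a ring of six carbons with two ketone groups in it, and their carbonyl carbons are C3 and C7. Walk round the ring from C3 and you meet C2, then C5, then C7. Go the other way from C3 and you pass an unlabelled methylene carbon, then an unlabelled carbon with a methyl group, and that carbon closes back on C7. C2 carries one hydrogen and a methyl group; C5 is a methylene carbon with two hydrogens. So C3 and C7 are separated by two ring carbons on each side, and the reactant has no bond between them.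

The unit that leaves is C2 with C5. Breaking C2-C3 and C5-C7 frees these two carbons from the ring, and C2-C5 rises to a double bond. That unit is `[CH2:5]=[CH:2]C`, propene, with its methyl group on C2. No hydrogen changes its carbon in this step. What stays behind is `CC1C[C:3](=O)[C:7]1=O`: C7-C3 closes a new ring of four carbons, in which the two carbonyl carbons are neighbours. At the saddle point, the reacting atoms C2, C3, C7 and C5 form a ring of four atoms.

Gas phase, electronic energies, barriers from the minimum at the reactant end of the path; the geometries come from B3LYP-D3(BJ)/def2-SVP. From M06-2X/def2-TZVP to ωB97M-V/def2-TZVP this step's barrier goes from 91.1 kcal/mol to 92.2 kcal/mol: by +1.1 kcal/mol. Among the 413 steps of its class computed alike the median move is +0.6 kcal/mol; between -0.9 kcal/mol and +1.7 kcal/mol lie eight of ten: this step lies inside that span. Add the class's median to a barrier at M06-2X/def2-TZVP: in eight of ten or more of these steps the sum lay within 1.5 kcal/mol of the barrier at ωB97M-V/def2-TZVP; on a next step of the class allow for as much. For this step too the sum came within the allowance: 91.7 kcal/mol, 0.5 kcal/mol from its barrier at ωB97M-V/def2-TZVP; taken as it is, the barrier at M06-2X/def2-TZVP misses that at ωB97M-V/def2-TZVP by 1.1 kcal/mol; this step is one of the 413 steps counted.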